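`C[C@H:6]1[CH:1]=[C:8](C2CCC2)[CH2:3][S:2]1(=O)=O>>C/[CH:6]=[CH:1]/[C:8](C1CCC1)=[CH2:3].O=[S:2]=O`

`C[C@H:6]1[CH:1]=[C:8](c2ccco2)[CH2:3][S:2]1(=O)=O>>C/[CH:6]=[CH:1]/[C:8](c1ccco1)=[CH2:3].O=[S:2]=O`

One class holds both reactions shown: taken from left to right as drawn, either one is a cheletropic loss of sulfur dioxide from a 3-sulfolene to a diene.

The single change between the two structures is the group on C8: the cyclobutyl member carries a cyclobutyl ring there, the 2-furyl member a 2-furyl ring. On the left-hand side of each reaction stands one molecule, a five-membered ring in which a sulfur atom bears two oxygen atoms. Its ring atoms are S2, C3, C8, C1 and C6, and C1-C8 is drawn as a double bond. On the right-hand side stand two molecules: sulfur dioxide, which holds S2 and its two oxygen atoms, and an open-chain diene, which holds C3, C8, C1 and C6. The bond changes are the same for both members. C6-S2 and C3-S2 are lost, and the ring is gone. C6-C1 rises to a double bond, C8-C3 rises to a double bond, and C1-C8 drops to a single bond. On both sides of each reaction the changed group is bonded directly to C8, an atom shared by two bonds that change, C1-C8 and C8-C3. C8 itself has no bond to S2 on the left-hand side.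

The level B3LYP-D3(BJ)/def2-SVP and electronic energy are common to the four reaction energies; either member's reaction energy is a difference between the separate, relaxed molecules of the two sides: right-hand side less left-hand side; the same structures, those optimised in the gas phase, are used in both media; a difference of 1.0 kcal/mol or less is too close to call; above that, the lower reaction energy is the more negative or less positive one.

In the gas phase, 10.0 kcal/mol is computed as the reaction energy of the cyclobutyl member, 12.0 kcal/mol as that of the 2-furyl member; the two differ by 2.0 kcal/mol, with the cyclobutyl member the lower.

The reaction energies in a conductor-like polarizable continuum model of acetonitrile are 13.3 kcal/mol (the cyclobutyl member) and 15.1 kcal/mol (the 2-furyl member), so that the cyclobutyl member lies 1.8 kcal/mol lower.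

On paper, the 2-furyl member's reaction forwards and the cyclobutyl member's backwards add up to an exchange, whose energy is the 2-furyl member's reaction energy less the cyclobutyl member's.

On going from the gas phase to the conductor-like model of acetonitrile the reaction energy of the cyclobutyl member shifts by +3.3 kcal/mol, the one of the 2-furyl member by +3.1 kcal/mol; the difference reads +2.0 kcal/mol in the gas phase and +1.8 kcal/mol in the conductor-like model of acetonitrile and so changes by 0.2 kcal/mol.

From 285 reactions of this class 365 pairs were formed and counted: by size, reaction energies shift by 3.2 kcal/mol in the median and differences change by 0.5 kcal/mol; eight in ten differences change by no more than 0.9 kcal/mol; a lower member can be named in the gas phase in 269 pairs: in the conductor-like model of acetonitrile the same member is lower in 258, the other in none, and the call is too close in 11; this pair was itself counted.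

Looking ahead to the next pair of this class, estimate the difference in the conductor-like model of acetonitrile by the one in the gas phase; eight times out of ten the two lie within 0.9 kcal/mol; in 258 of the 269 ranked pairs the lower member stays the same; one reaction energy alone shifts by 3.2 kcal/mol in the median, at least double the 0.5 kcal/mol of a difference; whether the continuum model is right in itself, these counts do not say.

Held against that rule, this pair's difference changes by 0.2 kcal/mol, within the rule's 0.9 kcal/mol; the ranking is the same both times: the cyclobutyl member lies lower in the gas phase and in the conductor-like model of acetonitrile.

How often such an estimate holds was counted on some computed cases of the class; for further cases it may hold less often.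

On the same geometries the more reliable ωB97M-V/def2-TZVP gives gas-phase reaction energies of +18.8 kcal/mol for the cyclobutyl member and +20.1 kcal/mol for the 2-furyl member.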